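`C/[N:2]=[CH:4]/[CH:5]=[C:3](/c1ccccc1F)[CH3:1]>>C[NH:2]/[CH:4]=[CH:5]\[C:3](c1ccccc1F)=[CH2:1]`

`C/[N:2]=[CH:4]/[CH:5]=[C:3](/c1cccc([N+](=O)[O-])c1)[CH3:1]>>C[NH:2]/[CH:4]=[CH:5]\[C:3](c1cccc([N+](=O)[O-])c1)=[CH2:1]`

As drawn, from left to right, either reaction is a [1,5] sigmatropic shift of hydrogen from a methyl group, cis to the imine carbon and facing the lone pair of nitrogen, to the nitrogen of a 1-azadiene, giving a dienamine.

Both reactions run on the same skeleton. Each starting molecule is a conjugated imine: a methyl group sits on N2, N2 is double-bonded to C4, C4 is singly bonded to C5, and C5 is double-bonded to C3. C3 carries two further groups, the methyl carbon C1 and an aryl ring. The 2-fluorophenyl member and the 3-nitrophenyl member share all of this, and the atom labels mean the same in both.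

The hydrogen H1 starts on C1 and ends on N2: the H1-C1 bond breaks and the H1-N2 bond forms. The double bonds shift along the chain in the same step: C1-C3 rises to a double bond, C3-C5 drops to a single bond, C5-C4 rises to a double bond, and C4-N2 drops to a single bond.

The one change is on the aryl ring, which sits directly on the reacting atom C3. In the 2-fluorophenyl member, fluorine stands on the ring carbon next to the one bonded to C3. In the 3-nitrophenyl member, the nitro group stands two positions round the ring from that carbon. Each of these substituents sits on the ring, away from the reacting atoms.

Each product is a dienamine: N2 carries the former H1 and its methyl group, C5-C4 is the double bond next to nitrogen, and C3, still bearing the aryl ring, is double-bonded to C1, now a terminal methylene.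

Which barrier is the lower is said only for gaps over 1.0 kcal/mol; for either member a barrier is the height above the reactant at its lowest located minimum; every barrier below is an electronic energy at B3LYP-D3(BJ)/def2-SVP; one set of geometries, from the gas phase, serves both media.

The 2-fluorophenyl member's barrier stands at 25.8 kcal/mol and the 3-nitrophenyl member's at 24.2 kcal/mol in the gas phase; the 3-nitrophenyl member's is the lower by 1.6 kcal/mol.

The barriers in a conductor-like polarizable continuum model of acetonitrile are 26.9 kcal/mol for the 2-fluorophenyl member and 24.7 kcal/mol for the 3-nitrophenyl member: the 3-nitrophenyl member has the lower barrier, by 2.2 kcal/mol.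

Going from the gas phase to the conductor-like model of acetonitrile, the barrier of the 2-fluorophenyl member moves by +1.1 kcal/mol, that of the 3-nitrophenyl member by +0.5 kcal/mol; the 3-nitrophenyl member's barrier less the 2-fluorophenyl member's makes a gap of -1.6 kcal/mol before the change and of -2.2 kcal/mol after, a move of 0.6 kcal/mol.

For the 163 pairs counted in this class, which 135 reactions make up, a single barrier moves by a median of 0.5 kcal/mol, the gap of a pair by a median of 0.4 kcal/mol, signs left aside; eight of ten gaps stay within 1.0 kcal/mol; where the gap is called in the gas phase, in 91 pairs, the order holds in the conductor-like model of acetonitrile in 85, turns in none and is too close to call in 6; this pair is among those counted.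

When a further pair of the class is taken up, take the gap in the gas phase as the estimate of the gap in the conductor-like model of acetonitrile, usually to within 1.0 kcal/mol; the barriers themselves move somewhat further: 0.5 kcal/mol in the median against 0.4 kcal/mol, less than twice as far; none of these numbers says how accurate the continuum model is.

This pair's gap moves by 0.6 kcal/mol, within the allowance of 1.0 kcal/mol; and the order stands: the lower barrier is the 3-nitrophenyl member's in the gas phase and in the conductor-like model of acetonitrile.

How often such an estimate holds was counted on some computed cases of the class; for further cases it may hold less often.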